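Notes to self on this one step, read straight from the drawing. The reaction is `N/[C:6](C[C:4](=O)[OH:1])=[CH:3]\O>>N[C@:6]1([CH:3](O)[OH:1])C[C:4]1=O`.

Left side first. C6 carries an amino group, is double-bonded to C3, and is joined through a methylene carbon to C4. C3 carries one hydrogen and a hydroxyl group. C4 is the carbon of a carboxylic acid group, with a carbonyl oxygen and the hydroxyl oxygen O1. The reactant is an open chain with no ring.

Now the right side, `N[C@:6]1([CH:3](O)[OH:1])C[C:4]1=O`. The product as drawn holds a three-membered ring, and that ring is a ketone. Its ring members are C6, the methylene carbon and C4, and C4 keeps its carbonyl oxygen. C6 keeps its amino group and now also bears C3 as a side group. C3 now carries two oxygens: its own hydroxyl oxygen and O1, which keeps its hydrogen.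

Bookkeeping, then. Two bonds form and one breaks. C4-C6 forms. C3-O1 forms. C4-O1 breaks. C6-C3 drops to a single bond. So O1 changes partner, from C4 to C3, and C4 gets attached to C6. In the calculation, C3, O1, C4 and C6 make up a ring of four atoms at the transition state.

What is open? Where on the path does the transition state lie? How high is it? Do C4-O1 and C3-O1 change together or one after the other?

Two conventions for everything below. The level is B3LYP-D3(BJ)/def2-SVP in the gas phase and the energies are given in electronic energy, unless something else is named; a barrier is counted from the minimum at the reactant end of the path. By bond order is meant the Wiberg bond order in the IAO basis, by charge the IAO charge.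

Three bonds to watch along the path: C4-C6, C3-O1 and C4-O1, each by its length and its bond order. 1% into the stretch of the path in which the bonds change, the electronic energy at B3LYP-D3(BJ)/def2-SVP in the gas phase stands at 30.5 kcal/mol above the minimum at the reactant end of the path; C4-C6 is 2.24 Å long (bond order 0.06), C3-O1 is 2.57 Å long (0.01), C4-O1 is 1.38 Å long (1.00).

Next place to look: O1, with its distance to C4 and its distance to C3, and then C6 with its distance to C4. 52% into that stretch the energy stands at 81.1 kcal/mol; C4-C6 is 1.74 Å long (bond order 0.46), C3-O1 is 1.99 Å long (0.22), C4-O1 is 1.59 Å long (0.70). At 52% of that stretch the path is not yet at its end: the energy there lies 33.5 kcal/mol above the minimum at the product end of the path. The whole step has a reaction energy of 47.6 kcal/mol in electronic energy between the minima at the two ends of the path at B3LYP-D3(BJ)/def2-SVP in the gas phase.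

Where is the top of the climb? The transition state comes at 62% of the stretch of the path in which the bonds change. And how high is that top? The calculation gives an 86.4 kcal/mol barrier in electronic energy above the minimum at the reactant end of the path at B3LYP-D3(BJ)/def2-SVP in the gas phase. Beside it stands an 86.6 kcal/mol barrier in electronic energy above the minimum at the reactant end of the path at ωB97M-V/def2-TZVP//B3LYP-D3(BJ)/def2-SVP in the gas phase.

How does that position read when the bond changes are the measure, instead of the stretch of the path? Judged by how far the bond changes have come, the transition state is central. Is there one stage along the path, or are there several? Along the path the bonds change in one stage.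

Last question, on O1 and its two partners: what do the bond it gives up and the bond it takes up do relative to each other? C4-O1 reaches half of its change at 61% of the stretch of the path in which the bonds change, and C3-O1 reaches half of its change at 64% of that stretch. Along the path C4-O1 and C3-O1 change together.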